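What happens to the bonds in `COC(=O)CC[C@@:7]1([N:8](C)C)[N:6]=[N:5]1>>COC(=O)CC[C:7][N:8](C)C.[N:6]#[N:5]`, and how high is the barrier of this step?

C7-N6 and C7-N5 are the two bonds that have to break, and N6-N5 rises from a double to a triple bond. The step drawn here, read from left to right, is a loss of dinitrogen from a diazirine to a carbene.

Start by reading the reactant, `COC(=O)CC[C:7]1([N:8](C)C)[N:6]=[N:5]1`, from its ring. The ring has three members: C7, N6 and N5. N6 and N5 are joined to each other by a double bond, and each of them is joined to C7 by a single bond. Neither nitrogen of the ring carries any further group. C7 is the one carbon of the ring and has four single bonds: two to the ring nitrogens and two to substituents. One substituent is N8, the nitrogen of a dimethylamino group, which carries two methyl groups beside its bond to C7. The other is a chain of two methylene groups that ends in the ester group, a carbonyl carbon bearing a methoxy oxygen. No atom in the reactant carries a formal charge.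

Now the right-hand side, which holds two molecules. One is dinitrogen, `[N:6]#[N:5]`, made of N6 and N5 alone, joined by their triple bond and bonded to nothing else. The other is the carbene `COC(=O)CC[C:7][N:8](C)C`: the ring is gone, and C7 now bears two bonds, one to N8 and one to the carbon of the chain. As drawn, C7-N8 is a single bond on both sides of the arrow.

Barriers from the reactant at its lowest located minimum, in electronic energy, in the gas phase, on geometries optimised at B3LYP-D3(BJ)/def2-SVP. At B3LYP-D3(BJ)/def2-SVP this step's barrier is 20.3 kcal/mol, at ωB97M-V/def2-TZVP 21.6 kcal/mol: a move by +1.3 kcal/mol. Among the 56 steps of its class computed alike the median move is +1.3 kcal/mol; between -0.2 kcal/mol and +2.7 kcal/mol lie eight of ten: this step lies inside that span. For a next step of this class computed alike: add the class's median to the barrier at B3LYP-D3(BJ)/def2-SVP and allow for 1.5 kcal/mol: in eight of ten or more of these steps the sum lay that near the barrier at ωB97M-V/def2-TZVP. For this step the sum is 21.6 kcal/mol and the barrier at ωB97M-V/def2-TZVP 21.6 kcal/mol: 0.0 kcal/mol apart, within the allowance; with nothing added the two barriers lie 1.3 kcal/mol apart; this step is itself among the 56 steps counted.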